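What changes at the reacting atoms in this step, and how high is its barrier?

Take the drawing as it stands: `C[C:7]#[N+:5][C-:9](C1CCC1)[CH:1]=[C:6](C)[CH3:10]>>C/[CH:7]=[N:5]/[C:9](C1CCC1)=[CH:1]\[C:6](C)=[CH2:10]`. C7 carries a methyl group and a triple bond to N5, which bears the positive formal charge. N5 is joined to C9, which bears the negative formal charge and a cyclobutyl ring. C9 is joined to C1, a carbon with one hydrogen, and C1 is double-bonded to C6. C6 carries two methyl groups, and one of them is C10, which holds H10.

The step drawn here, read from left to right, is a [1,6] shift of hydrogen from a methyl group, cis to the dipole on the far carbon of the vinyl group, to the nitrile carbon of a C-vinyl nitrile ylide, giving a 2-azatriene.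

H10 passes from C10 to C7: the H10-C10 bond breaks and the H10-C7 bond forms. The drawing then changes along the chain: C10-C6 rises to a double bond, C6-C1 drops to a single bond, and C1-C9 rises to a double bond. The triple bond at N5 is a double bond in the product, where C7 holds its methyl group and the former H10. The reactant has opposite formal charges on the neighbours N5 and C9; the product has no formal charges, and three double bonds alternate along its chain from C10 to C7.

No structure was relaxed in a solvent model: each such model acts on the gas-phase geometries as they are; one level serves throughout, B3LYP-D3(BJ)/def2-SVP, and the energies are electronic; barriers are heights above the reactant at its lowest located minimum. For this step a barrier of 12.5 kcal/mol in a conductor-like polarizable continuum model of acetonitrile stands beside one of 13.3 kcal/mol in the SMD (solvation model based on density) continuum model of acetonitrile; the shift with the change of model is +0.8 kcal/mol. Among the steps counted for the class, 166 in all, eight of ten shifts lie from +0.5 kcal/mol to +0.8 kcal/mol, around a median of +0.6 kcal/mol; this step belongs to those counted and lies at the upper edge of that span. Turning to a further step of this class, the class's rule gives that step's barrier in the SMD model of acetonitrile as the one in the conductor-like model of acetonitrile plus 0.6 kcal/mol; the margin that goes with the estimate is 0.2 kcal/mol, the span's greatest distance from the median; what the margin covers is the shift's spread among the counted steps, not a model's error. This step's barrier by the rule is 12.5 kcal/mol plus 0.6 kcal/mol, which is 13.1 kcal/mol, and the calculation in the SMD model of acetonitrile has 13.3 kcal/mol; the two lie 0.2 kcal/mol apart, inside the margin; with nothing added the gap would be 0.8 kcal/mol.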